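We begin at the metal, with the groups next to it, and write the whole step on the board: `C=C[C@H]1C[C:3](=[O:5])c2cc(Br)ccc2N1C(=O)OC.[RuH:6]<-1<-2<-3<-4<-5<-6(<-[c]7([cH]5[c]4([cH]1[c]2(C)[cH]73)C)C)[N](CC[NH2:1]6)S(=O)(C)=O>>C=C[C@H]1C[C@@H:3]([OH:5])c2cc(Br)ccc2N1C(=O)OC.[Ru:6]<-1<-2<-3<-4<-56([NH:1]CC[N]6S(C)(=O)=O)<-[cH]6[c]1(C)[cH]5[c]4([cH]3[c]26C)C`

In the starting complex Ru6 bears mesitylene and a mesylated ethylenediamine. Ru6 also holds H6 as a hydride, and N1, bonded to Ru6, carries H1. The partner is a ketone: C3 bears O5 and belongs to a ring fused to a benzene ring with a bromine on it, and that same ring holds a nitrogen with a methyl carbamate and a carbon with a vinyl group. The step is the reduction of a carbonyl group by a ruthenium hydride and the amine bound beside it. As drawn, C3-H6 and O5-H1 form while Ru6-H6 and N1-H1 break. Both geometries and energies were computed with OrbMol v2, which is a neural network potential. At the start and at the end the two molecules make up one complex.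

The forecaster saw the drawing, the kind of step, the method and a note on the starting form, and no number. The forecaster pictured one concerted but uneven transfer through a ring of Ru6, H6, C3, O5, H1 and N1, with H6 moving first as a hydride and H1 following as a proton, at the saddle point or just after it. It reasoned that the mesyl group pulled electron density from the nitrogen framework, leaving the hydride less eager and the proton on N1 more acidic, and it judged O5 well anchored by a hydrogen bond from the start, with little reorganisation needed. It expected the aromatic ring on C3 to gain an edge-to-face contact with the mesitylene, against some crowding from the methyl groups. It also judged that conjugation of the carbonyl with that ring, which bears a carbamate nitrogen ortho to it, raised the barrier a little. On the energy change it weighed the new bonds against the lost metal hydride, aryl conjugation and nitrogen-hydrogen bond, and reasoned that the amido nitrogen N1, donating into the unsaturated metal and accepting a hydrogen bond from the alcohol, left the step almost thermoneutral. For the saddle point it expected H6 still far from C3 and only a little stretched from Ru6, as the metal held that hydrogen strongly.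

Now we turn to the calculation. What does the transfer cost us? OrbMol v2 imitates ωB97M-V/def2-TZVPD; a small network trained at that level on like steps corrected the electronic energies. Zero-point energy is left out of the electronic energies, while a hydrogen moves in this step. The zero is the starting minimum, in gas-phase electronic energy. The calculation returns a climb of 20.4 kcal/mol to the saddle point. The barrier starts from a single conformer and arrangement of the partners, and a lower one is not ruled out. The second minimum sits 4.8 kcal/mol above the first. The guess of 9.0 kcal/mol for the barrier ended up 11.4 kcal/mol too low. On the end minus the start the forecaster offered 1.5 kcal/mol, which is 3.3 kcal/mol too low.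

Next we sketch the saddle point itself. In the arrangement computed, the aromatic ring on C3 faces the ring ligand of Ru6. At the saddle point the hydride lies nearer to carbon than to the metal but still bridges both, and the proton is on the move. We take H6 first, on its way from Ru6 to C3. C3-H6 is 1.20 Å at the saddle point, and at the transition state Ru6-H6 stands at 1.90 Å. The guess for C3-H6 at the transition state, 1.52 Å, was 0.32 Å too long, and the forecast of 1.72 Å for Ru6-H6 at the transition state proved 0.18 Å too short. Then we follow H1 from N1 to O5. O5-H1 reads 1.35 Å in the transition state, and N1-H1 is 1.16 Å in the transition state. We add two bonds of the ring to the sketch. O5-C3 is 1.33 Å in the transition structure, and at the transition state Ru6-N1 measures 2.09 Å. Two angles finish it. At the transition state the angle Ru6-H6-C3 comes to 154°, and the angle N1-H1-O5 is 167° at the saddle point. Two notes go in the margin of our board. Bond lengths at the start and the end are left out, as too few were checked. The path runs through to the alcohol, and it is less sure that no ion pair, with the hydride alone moved, lies on the way behind a saddle point of its own.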